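`Cl[C:1](=[CH2:8])[CH:4]=[O:9].C1CO[CH:7]=[CH:2]C1`

I start with the ring in which the bonds change. At the saddle point the reacting atoms form a ring of six: C8, C1, C4, O9, C7, C2. The shape is endo.

Now I read the two molecules. One is `Cl[C:1](=[CH2:8])[CH:4]=[O:9]`. It has a methylene end, C8, doubly bonded to C1. C1 bears the chlorine and the aldehyde carbon C4. C4 is doubly bonded to O9. The other is `C1CO[CH:7]=[CH:2]C1`. It holds a double bond between C2 and C7, and C7 sits next to the ring oxygen.

The product is `Cl[C:1]1=[CH:4][O:9][C@@H:7]2OCCC[C@@H:2]2[CH2:8]1`. I go through the bonds one at a time. C8-C2 forms. O9-C7 forms. That makes two new bonds, and they join the two molecules at both ends. C8-C1 drops to a single bond. C4-O9 drops to a single bond. C2-C7 drops to a single bond. C1-C4 rises to a double bond. I have six bonds, and each is settled.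

The geometries were optimised at B3LYP-D3(BJ)/def2-SVP, the saddle point and the minima on both sides. Every other level is a single point on those geometries.

Here are my questions. How high is the barrier? How does the number differ when another level is put on the same geometries?

I need a convention before any energy: unless something else is named, an energy here is an electronic energy at B3LYP-D3(BJ)/def2-SVP in the gas phase, and a barrier is counted from the separated molecules.

I take the shifts first, in the order of the names. I begin by keeping the method and taking the other basis set: going from B3LYP-D3(BJ)/def2-SVP to B3LYP-D3(BJ)/6-31G(d)//B3LYP-D3(BJ)/def2-SVP, in electronic energy in the gas phase, moves the barrier, counted from the separated molecules, by 0.1 kcal/mol, which counts as about the same. Next I take away the correction term and keep the geometry's own basis set: going from B3LYP-D3(BJ)/def2-SVP to B3LYP/def2-SVP//B3LYP-D3(BJ)/def2-SVP, in electronic energy in the gas phase, raises the barrier, counted from the separated molecules, by 8.5 kcal/mol. With the other basis set, going from B3LYP-D3(BJ)/def2-SVP to B3LYP/6-31G(d)//B3LYP-D3(BJ)/def2-SVP, in electronic energy in the gas phase, raises the barrier, counted from the separated molecules, by 8.4 kcal/mol (this shift includes the effect of dropping the dispersion correction). Then I turn to the third family of levels, where going from B3LYP-D3(BJ)/def2-SVP to M06-2X/6-31G(d)//B3LYP-D3(BJ)/def2-SVP, in electronic energy in the gas phase, raises the barrier, counted from the separated molecules, by 4.6 kcal/mol. One shift is left: going from B3LYP-D3(BJ)/def2-SVP to M06-2X/def2-TZVP//B3LYP-D3(BJ)/def2-SVP, in electronic energy in the gas phase, raises the barrier, counted from the separated molecules, by 7.8 kcal/mol.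

Now I turn to the reaction energy, and I ask only about the geometry's own level. The calculation finds a reaction energy of -34.5 kcal/mol in electronic energy between the separate, relaxed molecules of the two sides at B3LYP-D3(BJ)/def2-SVP in the gas phase.

The barriers themselves remain to be set side by side: on the geometries optimised at B3LYP-D3(BJ)/def2-SVP, the saddle point's and those of the minima on both sides, the barrier in electronic energy above the separated molecules in the gas phase comes to 12.8 kcal/mol at B3LYP-D3(BJ)/def2-SVP, 21.2 kcal/mol at B3LYP/6-31G(d), 21.3 kcal/mol at B3LYP/def2-SVP, 12.7 kcal/mol at B3LYP-D3(BJ)/6-31G(d), 17.5 kcal/mol at M06-2X/6-31G(d) and 20.6 kcal/mol at M06-2X/def2-TZVP.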